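Start with what the forecaster could see: the two drawn molecules, the list of bonds that change, and the question asked. What could it not see? Any computed energy, length or bond order. You have the same drawings, so look at them. Partner A is `N#C[C:3]#[N+:7][O-:5]`, which bears C3, O5 and N7, and partner B is `CN(C)/[CH:4]=[CH:9]/C#N`, which bears C4 and C9. In partner A a cyano group sits on C3, and the formal negative charge sits on O5. In partner B the dimethylamino group sits on C4 and a cyano group on C9. Two new bonds, C3-C9 and O5-C4, close a ring of five atoms in the product `CN(C)[C@H]1ON=C(C#N)[C@@H]1C#N`.

How did the reasoning run from there? The forecaster reasoned that the cyano group on C3 would make this carbon the electrophilic end of its molecule. It reasoned that the dimethylamino group would push electron density across the double bond onto C9. The forecaster concluded that C9 should attack C3, and that the closure from O5 to C4 should trail it. The carbon-carbon contact was therefore expected to be long for a reaction of this kind, and the oxygen-carbon contact was expected to be longer still. The forecaster judged the two molecules to be well paired, so the climb out of their complex should be small. From a small climb and strong charge transfer it inferred that the saddle point would come early on the path.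

Now to the optimised structures, geometry first. What separates the two carbon atoms at the saddle point? The calculation finds C3-C9 at 2.19 Å at the transition state. On this distance, the forecast of 2.15 Å for C3-C9 came out 0.04 Å too short, which counts as a hit. And the oxygen end? There the same structure has O5-C4 at 2.60 Å. The forecast of 2.80 Å for O5-C4 came out 0.20 Å too long.

How far along are the two bonds? One convention is needed for that: the bond orders are of Wiberg's kind, in the IAO basis and the charges are IAO charges, at B3LYP-D3(BJ)/def2-SVP. By this count C3-C9 stands at 31% of its change in bond order at the transition state, and O5-C4 stands at 13% of its change in bond order. Across the pair, on average the two forming bonds stand at 22% of their change in bond order. As for where the saddle point lies on the path: the blind forecast that the transition state would be early holds: the transition state is early.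

Which motion carries the system over the top? The saddle point has a single imaginary frequency of 370i cm-1, and C3-C9 makes up 81% of the stretching of the two forming bonds in the imaginary mode.

The energy remains, and you need to know what is being counted: unless something else is named, an energy here is an electronic energy at ωB97M-V/def2-TZVP on geometries from B3LYP-D3(BJ)/def2-SVP in the gas phase, and a barrier is counted from the complex of the two partners. What does it cost each molecule to take its saddle-point shape? Here the electronic distortion energy of partner B at B3LYP-D3(BJ)/def2-SVP in the gas phase, 4.0 kcal/mol, is smaller than that of partner A, 20.7 kcal/mol. How high is the climb from the complex, then? The computed path has a barrier of 16.6 kcal/mol in electronic energy above the complex of the two partners at ωB97M-V/def2-TZVP//B3LYP-D3(BJ)/def2-SVP in the gas phase. Against this value, the blind forecast of 6.0 kcal/mol for the barrier in electronic energy above the complex of the two partners at ωB97M-V/def2-TZVP//B3LYP-D3(BJ)/def2-SVP in the gas phase came out 10.6 kcal/mol too low.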